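Let us start with what stands on the board: `CO[C@@H:8]1[C:7](=O)[CH:6]=[C:9]1C1CC1>>CO/[CH:8]=[C:9](/C1CC1)[CH:6]=[C:7]=O`. On the left we have a four-membered ring of C6, C7, C8 and C9. C8 carries the methoxy group and a hydrogen, and it is bonded to the carbonyl carbon C7. C9 carries the cyclopropyl group and shares the ring double bond with C6, which carries a hydrogen. On the right the ring is gone, and the methoxy group and the cyclopropyl group now stand on the two carbons of a new double bond. Reading the change atom by atom, C7-C8 breaks, C9-C8 rises to a double bond, C7-C6 rises to a double bond, and C6-C9 drops to a single bond.

The step drawn here, read from left to right, is an electrocyclic ring opening of a cyclobutenone to a vinylketene.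

We have a saddle point for this step, and we keep it, with the minima on both sides, as optimised at B3LYP-D3(BJ)/def2-SVP. Every other level we look at is a single point on those geometries. What does each of those levels do to the barrier, and in which direction? How high is the barrier at each of them? And what becomes of the reaction energy from one level to the next?

The level is B3LYP-D3(BJ)/def2-SVP in the gas phase and the energies are given in electronic energy, unless something else is named; a barrier is counted from the reactant at its lowest located minimum.

We take the shifts before the barriers, one functional after another, and within each, one basis set after another. Our opening line on the board is this: going from B3LYP-D3(BJ)/def2-SVP to B3LYP-D3(BJ)/def2-TZVP//B3LYP-D3(BJ)/def2-SVP, in electronic energy in the gas phase, lowers the barrier, counted from the reactant at its lowest located minimum, by 1.2 kcal/mol. Underneath it we write that going from B3LYP-D3(BJ)/def2-SVP to PBE0-D3(BJ)/def2-SVP//B3LYP-D3(BJ)/def2-SVP, in electronic energy in the gas phase, raises the barrier, counted from the reactant at its lowest located minimum, by 2.7 kcal/mol. On the third line, going from B3LYP-D3(BJ)/def2-SVP to ωB97X-D/def2-SVP//B3LYP-D3(BJ)/def2-SVP, in electronic energy in the gas phase, raises the barrier, counted from the reactant at its lowest located minimum, by 4.9 kcal/mol. The fourth line completes the column: going from B3LYP-D3(BJ)/def2-SVP to ωB97X-D/def2-TZVP//B3LYP-D3(BJ)/def2-SVP, in electronic energy in the gas phase, raises the barrier, counted from the reactant at its lowest located minimum, by 3.5 kcal/mol.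

Now we turn to the barriers themselves, in the same order of levels. With the saddle point and the minima on both sides kept as optimised at B3LYP-D3(BJ)/def2-SVP, the barrier in electronic energy above the reactant at its lowest located minimum in the gas phase comes to 34.3 kcal/mol at B3LYP-D3(BJ)/def2-SVP, 33.0 kcal/mol at B3LYP-D3(BJ)/def2-TZVP, 37.0 kcal/mol at PBE0-D3(BJ)/def2-SVP, 39.1 kcal/mol at ωB97X-D/def2-SVP and 37.8 kcal/mol at ωB97X-D/def2-TZVP.

What about the two sides of the step, the ring on the left and the open ketene on the right? For this pair we write down a reaction energy in electronic energy between the separate, relaxed molecules of the two sides at B3LYP-D3(BJ)/def2-SVP in the gas phase that comes to -4.7 kcal/mol. Beside it stands a reaction energy in electronic energy between the separate, relaxed molecules of the two sides at B3LYP-D3(BJ)/def2-TZVP//B3LYP-D3(BJ)/def2-SVP in the gas phase that comes to -5.9 kcal/mol. The next two entries are a reaction energy in electronic energy between the separate, relaxed molecules of the two sides at PBE0-D3(BJ)/def2-SVP//B3LYP-D3(BJ)/def2-SVP in the gas phase that comes to -0.5 kcal/mol and a reaction energy in electronic energy between the separate, relaxed molecules of the two sides at ωB97X-D/def2-SVP//B3LYP-D3(BJ)/def2-SVP in the gas phase that comes to -0.4 kcal/mol. The column closes with a reaction energy in electronic energy between the separate, relaxed molecules of the two sides at ωB97X-D/def2-TZVP//B3LYP-D3(BJ)/def2-SVP in the gas phase that comes to -1.5 kcal/mol.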